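Look first at what sits on the reacting atoms in `c1ccc([CH:6]=[N+:3]=[N-:5])cc1.COC[C:7]#[CH:8]>>COC[C:7]1=[CH:8][N:5]=[N:3][C@H:6]1c1ccccc1`. The diazo carbon C6 carries a phenyl ring and one hydrogen. On the alkyne, the end carbon C8 carries only its hydrogen, and its neighbour C7 carries a methoxymethyl group. The step drawn here, read from left to right, is a 1,3-dipolar cycloaddition of a diazo compound to an alkyne.

Two bonds form, C6-C7 and N5-C8. The phenyl-bearing carbon thus joins the carbon with the ether side chain, and the end nitrogen N5 joins the end of the alkyne. C6-N3 drops to a single bond, and the triple bond C7-C8 ends up as the double bond of the new ring. The product is a five-membered ring holding C6, N3, N5, C8 and C7, with the phenyl ring on C6 and the side chain on C7.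

At the saddle point of this step the reacting atoms form a ring of five atoms. That saddle point and the minima on both sides were optimised at B3LYP-D3(BJ)/def2-SVP, and every other level here is a single point on those geometries.

Anyone who meets this barrier in a paper meets it at some level. How far does the number differ when the level changes and the structures stay? How high is the barrier at each level? And what does the reaction energy come to at each?

Unless something else is named, barriers are counted from the separated molecules and given in electronic energy, in the gas phase, at B3LYP-D3(BJ)/def2-SVP. Take the changes one at a time, beginning with the dispersion term alone. At B3LYP-D3(BJ)/def2-SVP, in electronic energy, the D3(BJ) dispersion term lowers the barrier, counted from the separated molecules, by 8.8 kcal/mol. The next change brings a new functional and a new basis set in one move. Going from B3LYP-D3(BJ)/def2-SVP to M06-2X/def2-TZVP//B3LYP-D3(BJ)/def2-SVP, in electronic energy in the gas phase, raises the barrier, counted from the separated molecules, by 6.2 kcal/mol. Another functional on that same basis set, with the dispersion term back in, is the last change. Going from B3LYP-D3(BJ)/def2-SVP to PBE0-D3(BJ)/def2-TZVP//B3LYP-D3(BJ)/def2-SVP, in electronic energy in the gas phase, raises the barrier, counted from the separated molecules, by 2.5 kcal/mol.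

Now the barriers themselves, in the same order. The starting point is a barrier of 8.8 kcal/mol at B3LYP-D3(BJ)/def2-SVP in the gas phase, in electronic energy, above the separated molecules. With the dispersion term taken away, the same saddle point carries a barrier of 17.6 kcal/mol at B3LYP/def2-SVP//B3LYP-D3(BJ)/def2-SVP in the gas phase, in electronic energy, above the separated molecules. Next comes a barrier of 15.0 kcal/mol at M06-2X/def2-TZVP//B3LYP-D3(BJ)/def2-SVP in the gas phase, in electronic energy, above the separated molecules. The list ends with a barrier of 11.3 kcal/mol at PBE0-D3(BJ)/def2-TZVP//B3LYP-D3(BJ)/def2-SVP in the gas phase, in electronic energy, above the separated molecules.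

The same four levels also put a number on the whole step. The geometry's own level gives a -52.2 kcal/mol reaction energy at B3LYP-D3(BJ)/def2-SVP in the gas phase, in electronic energy, between the separate, relaxed molecules of the two sides. With the dispersion term taken away, the step comes to a -44.1 kcal/mol reaction energy at B3LYP/def2-SVP//B3LYP-D3(BJ)/def2-SVP in the gas phase, in electronic energy, between the separate, relaxed molecules of the two sides. Next stands a -48.8 kcal/mol reaction energy at M06-2X/def2-TZVP//B3LYP-D3(BJ)/def2-SVP in the gas phase, in electronic energy, between the separate, relaxed molecules of the two sides. The list closes with a -56.1 kcal/mol reaction energy at PBE0-D3(BJ)/def2-TZVP//B3LYP-D3(BJ)/def2-SVP in the gas phase, in electronic energy, between the separate, relaxed molecules of the two sides.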